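`N#CC[C@:8]1([F:3])[N:6]=[N:9]1>>N#CC[C:8][F:3].[N:6]#[N:9]`

`O=CC[C@:8]1(F)[N:6]=[N:9]1>>O=CC[C:8]F.[N:6]#[N:9]`

Each of the two reactions drawn here, read from left to right, is a loss of dinitrogen from a diazirine to a carbene.

The single change between the two structures is the group on the methylene carbon: a cyano group in the cyano member, a formyl group in the formyl member. Each reactant is a three-membered ring of C8, N6 and N9, with a double bond between the two nitrogen atoms. Outside the ring, C8 carries a fluorine atom and the methylene carbon. In both members C8-N6 and C8-N9 break, and N6-N9, drawn double in the ring, is drawn triple in the product. The changed group is bonded to no reacting atom: the methylene carbon lies between it and C8, and that carbon's own bonds stay as drawn. The products are dinitrogen, made up of N6 and N9, and a carbene in which C8 holds the fluorine atom and the methylene carbon with its cyano or formyl group.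

For either member a barrier is the height above the reactant at its lowest located minimum; the barriers are given at B3LYP-D3(BJ)/def2-SVP, in the gas phase, all of them; gaps of 1.0 kcal/mol or less are left uncalled; both kinds of energy rest on the geometries computed at B3LYP-D3(BJ)/def2-SVP, and the harmonic frequencies are computed there too; the free energies are for 298.15 K, each molecule taken as an ideal gas at 1 atm.

The cyano member's barrier stands at 36.3 kcal/mol and the formyl member's at 34.3 kcal/mol in electronic energy; the formyl member's is the lower by 2.0 kcal/mol.

The cyano member comes to a barrier of 34.0 kcal/mol in free energy, the formyl member to one of 32.1 kcal/mol: the formyl member has the lower barrier, by 1.9 kcal/mol.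

The barriers move by -2.3 kcal/mol for the cyano member and by -2.2 kcal/mol for the formyl member between electronic energy and free energy; with its sign, as the formyl member's barrier less the cyano member's, the gap reads -2.0 kcal/mol and then -1.9 kcal/mol: a move of 0.1 kcal/mol.

For the 102 pairs counted in this class, which 78 reactions make up, barriers move by 2.3 kcal/mol in the median, gaps by 0.5 kcal/mol, each taken without its sign; in eight of ten pairs the gap moves by 1.2 kcal/mol at most; the order that is called in electronic energy, in 60 pairs, stands in free energy in 50, is turned round in none and is too close to call in 10; this pair is among those counted.

Should a further pair of this class come up, take the gap in electronic energy as the estimate of the gap in free energy, usually to within 1.2 kcal/mol; the barriers themselves move at least twice as far: 2.3 kcal/mol in the median against 0.5 kcal/mol; how true the harmonic treatment is lies outside these numbers.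

This pair's gap moves by 0.1 kcal/mol, within the allowance of 1.2 kcal/mol; the order of the two holds, with the formyl member the lower in electronic energy as in free energy.

How often such an estimate holds was counted on some computed cases of the class; for further cases it may hold less often.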